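The forecaster pictured a concerted allyl transfer from boron to a carbonyl carbon. Partner A is `[CH2:9]=[CH:4][CH2:1][B:2]1OCCO1`, which bears C1, B2, C4 and C9, and partner B is `[O:7]=[CH:3]CF`, which bears C3 and O7. B2 stands in a five-membered ring with two oxygen atoms and two carbon atoms, and it carries the allyl chain through C1. C4 is joined to C1, and C9 is the alkene end of that chain. In the aldehyde, C3 is double-bonded to O7 and carries a fluoromethyl group. As drawn, C9-C3 and B2-O7 form and C1-B2 breaks. C4-C1 rises to a double bond, while C9-C4 and O7-C3 each drop to a single bond. The six atoms B2, C1, C4, C9, C3 and O7 make up a ring at the transition state, and the shape of that ring is a boat.

The forecaster reasoned that O7 would coordinate to Lewis-acidic B2 and that C9 would attack C3. The forecaster expected B2-O7 to be clearly bonding at the transition state and still short of a full single bond. The forecaster thought that C9-C3 would still be long at that point. The forecaster judged that the transition state would be central, about midway along the path. The two ring oxygens on boron were thought to temper its Lewis acidity, and the forecaster argued that this would keep B2-O7 formation from being too easy. The fluoromethyl group should make C3 more electrophilic and should lower the barrier somewhat. The forecaster reasoned that the boat shape would add a penalty to the barrier. The forecaster concluded with one figure for the barrier.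

The geometry comes first in the calculation. The product end of the path has a B2-O7 distance of 1.35 Å at the product end of the path, and the optimised saddle point has a B2-O7 distance of 1.54 Å at the transition state. The forecast of 1.66 Å for B2-O7 is 0.12 Å longer than the calculated value and counts as a hit. The new carbon-carbon bond reaches a C9-C3 distance of 1.54 Å at the product end of the path, and the saddle point has a C9-C3 distance of 2.26 Å at the transition state. The forecast of 2.25 Å for C9-C3 is 0.01 Å shorter than the calculated value and counts as a hit. The bond that breaks goes from a C1-B2 distance of 1.58 Å at the reactant end of the path to a C1-B2 distance of 1.74 Å at the transition state.

The electronic picture of the saddle point needs a convention: charges are IAO charges and bond orders are Wiberg bond orders in the IAO basis, at B3LYP-D3(BJ)/def2-SVP. In the two new bonds, the bond order of B2-O7 at the transition state, 0.69, is larger than that of C9-C3, 0.31. The bond that breaks has a bond order of 0.68 for C1-B2 at the transition state, and the other ring bonds stand at a bond order of 1.21 for C4-C1, a bond order of 1.59 for C9-C4 and a bond order of 1.40 for O7-C3. In terms of progress, B2-O7 has covered 61% of the way to its product bond order, and C9-C3 has covered 31% of the way to its product bond order. For the bond that breaks, C1-B2 has covered 28% of the way to its product bond order. Over the three bonds, on average the three forming and breaking bonds stand at 40% of their change in bond order. On the place of the saddle point along the path, the blind forecast that the transition state would be central holds: this is a central transition state. Along the path the bonds change in one stage, and along the path C9-C3 lags behind B2-O7. At the aldehyde oxygen, the calculation has -0.39 e on O7 at the reactant end of the path and -0.32 e on O7 at the transition state. Between the two molecules, partner A has taken up 0.06 e of charge at the transition state, and partner B has given up 0.06 e of charge at the transition state. For their frontier orbitals, the gap from the HOMO of partner A to the LUMO of partner B at B3LYP-D3(BJ)/def2-SVP, 5.4 eV, is smaller than the gap from the HOMO of partner B to the LUMO of partner A at B3LYP-D3(BJ)/def2-SVP, 8.0 eV.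

Energies enter at this point, and barriers are counted from the complex of the two partners; unless something else is named they are given in electronic energy, in the gas phase, at ωB97M-V/def2-TZVP//B3LYP-D3(BJ)/def2-SVP. Across the whole step the calculation gives a reaction energy of -36.1 kcal/mol in electronic energy between the minima at the two ends of the path at ωB97M-V/def2-TZVP//B3LYP-D3(BJ)/def2-SVP in the gas phase. Bringing the partners into their transition-state shapes has a price, and their contact repays it: the 39.1 kcal/mol of electronic energy to distort partner A, the 9.9 kcal/mol of electronic energy to distort partner B and the electronic interaction energy of -45.4 kcal/mol between them add up to the barrier of 3.6 kcal/mol in electronic energy above the separated molecules at B3LYP-D3(BJ)/def2-SVP in the gas phase. For the step itself the computed climb comes out as a barrier of 17.2 kcal/mol in electronic energy above the complex of the two partners at ωB97M-V/def2-TZVP//B3LYP-D3(BJ)/def2-SVP in the gas phase. The blind forecast of 16.0 kcal/mol for the barrier in electronic energy above the complex of the two partners at ωB97M-V/def2-TZVP//B3LYP-D3(BJ)/def2-SVP in the gas phase lies 1.2 kcal/mol under the calculated value and counts as a hit.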